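The question is which bonds change in the step `COC(=O)[C:4](/[CH:8]=[N:3]/c1ccc(OC)cc1)=[N+:1]=[N-:2]>>COC(=O)[c:4]1[cH:8][n:3](-c2ccc(OC)cc2)[n:2][n:1]1` and how high its barrier is.

C4 carries the methyl ester group and the diazo group, with N1 bound to C4 and N2 as the terminal nitrogen. C4 is also joined to C8, a carbon with one hydrogen. C8 is double-bonded to N3, the imine nitrogen, and N3 carries the para-methoxyphenyl group. The chain therefore runs N2, N1, C4, C8, N3: five atoms with a nitrogen at each end. As drawn, N1 bears a formal positive charge, N2 a formal negative charge, and N3 none.

The two ends of this chain meet, so N3-N2 forms, and it is the one bond that forms in this step. Nothing breaks and no atom leaves: the reactant and the product are isomers. The product is a triazole, a ring of five atoms in the order C4, C8, N3, N2, N1, and it is drawn without formal charges. The ester group stays on C4, the hydrogen stays on C8, and the para-methoxyphenyl group stays on N3, which now has three neighbours: C8, N2 and the aryl carbon. N1 and N2 carry no substituent in the ring. In a Kekulé drawing of the triazole, C8-C4 rises to a double bond, and N3-C8 and C4-N1 drop to single bonds.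

With the bonds read off the structures, the height of the barrier to this closure comes next.

Each number in a solvent rests on single points at the gas-phase geometries, in electronic energy at B3LYP-D3(BJ)/def2-SVP, and is set against the gas phase; the barrier is counted from the minimum at the reactant end of the path; up to 0.5 kcal/mol counts as about the same.

For the closure, the calculation gives a barrier of 6.8 kcal/mol in the gas phase.

That barrier belongs to the joining of N3 and N2 at the two ends of the chain.

In the conductor-like model acetonitrile raises the barrier by 0.2 kcal/mol and toluene raises it by 0.1 kcal/mol: both count as about the same as in the gas phase.

In SMD acetonitrile lowers the barrier by 0.4 kcal/mol and toluene lowers it by 0.6 kcal/mol: the first counts as about the same as in the gas phase.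

For toluene SMD leaves the barrier 0.7 kcal/mol below the conductor-like model's, the larger of the two gaps between the models.

The charges are IAO charges.

The labelled atoms are the two diazo nitrogens N1 and N2, the imine nitrogen N3, the ester-bearing carbon C4 and the imine carbon C8; at them N3-N2 forms, C8-C4 gains double-bond character, and N3-C8 and N1-N2 go down in bond order.

At the transition state the labelled atoms bear 0.23 e less charge, signs aside, than at the reactant end of the path.

Of every 100 steps computed alike whose labelled atoms bear over 0.10 e less charge, signs aside, at the transition state, acetonitrile in the conductor-like model lowers the barrier in 31, leaves it about the same in 36 and raises it in 33: this step is one of the 36 with about the same barrier; in SMD acetonitrile leaves this step's barrier about the same.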